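Which bonds change in `Fc1cccc([C:5]#[N+:9][O-:1])c1.C[C:2](F)=[CH2:6]>>C[C@:2]1(F)[O:1][N:9]=[C:5](c2cccc(F)c2)[CH2:6]1`, and how high is the barrier?

Start with the bonds. Two new bonds have to be made, C5-C6 and O1-C2, and as drawn none has to break outright. Two multiple bonds change order: C5-N9 drops to a double bond, and C6-C2 drops to a single bond.

Now take the partners one at a time. In `[O-:1][N+:9]#[C:5]c1cccc(F)c1` a chain of three atoms, C5, N9 and O1, hangs from a fluorophenyl ring. C5 is the carbon bonded to that ring, and a triple bond joins it to N9. N9 bears a formal plus charge, O1 bears a formal minus charge, and O1 is the far end of the chain. The ring fluorine stands meta to C5. In `[CH2:6]=[C:2](C)F` the double bond runs between C2 and C6. C6 is a methylene end, and C2 carries a methyl group and a fluorine.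

The chain has two ends, C5 and O1, and the alkene has two ends, C6 and C2. Each end of the chain takes one end of the alkene, so a ring closes. The drawn product `C[C@@:2]1(F)[CH2:6][C:5](c2cccc(F)c2)=[N:9][O:1]1` tells which end goes where: O1 bonds to C2, the carbon with the fluorine and the methyl group, and C5 bonds to the methylene carbon C6. Reading round the product gives O1, N9, C5, C6, C2 and back to O1, a ring of five atoms. In that ring N9 and C5 share a double bond, a single bond joins O1 to N9, and both formal charges are gone. C5 keeps its fluorophenyl ring, C2 is now a stereocentre, and C6 is a ring methylene between C5 and C2. All of this happens in the same step, and at its saddle point the reacting atoms form a ring of five atoms.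

Energies are electronic, at B3LYP-D3(BJ)/def2-SVP; the barrier is counted from the complex of the two partners; each number in a solvent rests on single points at the gas-phase geometries and is set against the gas phase; 0.5 kcal/mol or less counts as about the same. The calculation gives the closing of this ring a barrier of 14.8 kcal/mol in the gas phase. In the conductor-like model acetonitrile lowers the barrier by 0.1 kcal/mol and toluene lowers it by 0.1 kcal/mol: both count as about the same as in the gas phase. In SMD acetonitrile lowers the barrier by 0.4 kcal/mol and toluene raises it by 0.2 kcal/mol: both count as about the same as in the gas phase. For each solvent the two continuum models, the conductor-like one and SMD, give barriers within 0.5 kcal/mol of each other. The charges are IAO charges. The labelled atoms are O1 and N9 of the chain, C5 on the fluorophenyl ring, and C2 and C6 of the alkene: C5-C6 and O1-C2 form, C5-N9 drops to a double bond, and C6-C2 drops to a single bond. At the transition state the labelled atoms bear about as much charge, signs aside, as at the reactant end of the path. Of every 100 steps computed alike whose labelled atoms bear about as much charge, signs aside, at the transition state, acetonitrile in the conductor-like model lowers the barrier in 48, leaves it about the same in 35 and raises it in 17: this step is one of the 35 with about the same barrier; in SMD acetonitrile leaves this step's barrier about the same.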